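What does this pair of molecules do, bond by bond, and what sits at the atoms that react?

Look at the groups on and next to the reacting atoms in the step as drawn: `C1CC1[C:1]([CH:2]=[CH2:7])=[CH2:3].N#C[C:5]#[C:6]C#N>>N#C[C:5]1=[C:6](C#N)[CH2:3][C:1](C2CC2)=[CH:2][CH2:7]1`. The step drawn here, read from left to right, is a Diels-Alder reaction with an alkyne as the dienophile.

The left-hand molecule, `[CH2:7]=[CH:2][C:1](=[CH2:3])C1CC1`, is the diene: it has two carbon-carbon double bonds, C1-C3 and C7-C2, joined through the single bond C2-C1. Its outer carbons, C3 and C7, are methylene ends. A cyclopropyl ring stands on C1, and C2 carries one hydrogen. The partner, `N#C[C:5]#[C:6]C#N`, is the alkyne: C5 and C6 are joined by a triple bond, and each bears one cyano group.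

The right-hand side holds one molecule, `N#C[C:5]1=[C:6](C#N)[CH2:3][C:1](C2CC2)=[CH:2][CH2:7]1`, with a ring of six carbons: C5, C6, C3, C1, C2, C7. Two bonds are new, C7-C5 and C3-C6. No pair of atoms loses its bond outright. C1-C3 drops to a single bond, as does C7-C2, and C2-C1 rises to a double bond. C5-C6, triple on the left, is a double bond on the right. C3 and C7 are ring methylene groups, each with a double bond on either side.

The geometries come from B3LYP-D3(BJ)/def2-SVP and stay the same at both levels; each reaction energy is taken between the separate, relaxed molecules of the two sides; the energies are electronic, in the gas phase. This step's reaction energy reads -69.0 kcal/mol at M06-2X/def2-TZVP and -72.6 kcal/mol at ωB97M-V/def2-TZVP; that is a shift of -3.6 kcal/mol. For this class (121 counted steps), the median shift is -4.1 kcal/mol, with eight of ten between -5.1 kcal/mol and -3.3 kcal/mol; this step is among those counted and lies inside that span. As to a further step of the class, take 4.1 kcal/mol off the value at M06-2X/def2-TZVP, and the result estimates that step's reaction energy at ωB97M-V/def2-TZVP, allowing 1.0 kcal/mol (how far that span reaches from its median); it is the shift's spread that the margin measures: how near either level comes to the true value is another matter. Applied to this step, the rule turns -69.0 kcal/mol into -73.1 kcal/mol (less 4.1 kcal/mol), where ωB97M-V/def2-TZVP gives -72.6 kcal/mol; the two values lie 0.5 kcal/mol apart, inside the margin.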